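`c1ccc([C:3]#[N+:9][CH2-:4])cc1.C/[CH:2]=[CH:5]\C(F)(F)F`

Both reactions use the same partner, `c1ccc([C:3]#[N+:9][CH2-:4])cc1`: a phenyl ring on C3, then N9, then the methylene end C4, with the formal positive charge on N9 and the formal negative charge on C4. Both also use an alkene with a methyl group on C2. In each case the product is a ring of five atoms, with the phenyl ring still attached and a carbon-nitrogen double bond inside the ring.

The trifluoromethyl reaction, as drawn, runs `c1ccc([C:3]#[N+:9][CH2-:4])cc1.C/[CH:2]=[CH:5]\C(F)(F)F>>C[C@H:2]1[C:3](c2ccccc2)=[N:9][CH2:4][C@H:5]1C(F)(F)F`. The trifluoromethoxy reaction runs `c1ccc([C:3]#[N+:9][CH2-:4])cc1.C/[CH:2]=[CH:5]\OC(F)(F)F>>C[C@H:2]1[C:3](c2ccccc2)=[N:9][CH2:4][C@H:5]1OC(F)(F)F`. In both, C3-C2 and C4-C5 form, C3-N9 drops from a triple to a double bond, and C2-C5 drops to a single bond.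

The one change is the group on C5: a trifluoromethyl group in `C/[CH:2]=[CH:5]\C(F)(F)F`, and a trifluoromethoxy group, attached through its oxygen, in `C/[CH:2]=[CH:5]\OC(F)(F)F`. C5 is a reacting atom, one end of the new bond C4-C5, and C2 next to it is one end of the new bond C3-C2. As someone who would have to make these rings, I have three questions. What does the swap do to the barrier? Does it show at C4-C5 alone, or at C3-C2 as well? Where does each reaction end?

For the energies that come next, the level is ωB97M-V/def2-TZVP//B3LYP-D3(BJ)/def2-SVP in the gas phase, the energies are given in electronic energy and a barrier is counted from the separated molecules, unless something else is named. In the calculation, going from the trifluoromethyl member to the trifluoromethoxy member raises the barrier in electronic energy above the separated molecules at ωB97M-V/def2-TZVP//B3LYP-D3(BJ)/def2-SVP in the gas phase by 5.5 kcal/mol, from 2.2 kcal/mol to 7.7 kcal/mol.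

The optimised structures give lengths to work with. Start at the changed carbon: how long is C4-C5 at each saddle point? C4-C5 at the transition state of the trifluoromethyl member, 2.60 Å, is longer than that bond at the transition state of the trifluoromethoxy member, 2.46 Å. Then the other new bond, set against C4-C5 within each member. In the trifluoromethyl structure, C4-C5 at the transition state of the trifluoromethyl member, 2.60 Å, is longer than C3-C2, 2.37 Å. In the trifluoromethoxy structure, C4-C5 at the transition state of the trifluoromethoxy member, 2.46 Å, is longer than C3-C2, 2.39 Å.

Lengths are one measure, and bond orders are another. Bond orders are Wiberg bond orders in the IAO basis, at B3LYP-D3(BJ)/def2-SVP. With those in hand, how far has each new bond come? The two members are about the same in the C3-C2 distance, the share of its change in bond order that C3-C2 has made and the share of its change in bond order that C4-C5 has made, all at the transition state. Within the trifluoromethoxy member, at the transition state of the trifluoromethoxy member, C3-C2 and C4-C5 are about equally far along. As for the position on the path, the transition state is early in both members.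

Now the other end of the path, with each product set against its starting molecules. The reaction energy in electronic energy between the separate, relaxed molecules of the two sides at ωB97M-V/def2-TZVP//B3LYP-D3(BJ)/def2-SVP in the gas phase for the trifluoromethoxy member, -77.9 kcal/mol, is higher than that for the trifluoromethyl member, -79.9 kcal/mol. A second pair of barriers comes from the method used for the structures: the barrier in electronic energy above the separated molecules at B3LYP-D3(BJ)/def2-SVP in the gas phase for the trifluoromethyl member, -1.6 kcal/mol, is lower than that for the trifluoromethoxy member, 4.7 kcal/mol.

Does the C4-C5 distance go along with the barrier in this pair?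

In this pair the lower barrier in electronic energy above the separated molecules at ωB97M-V/def2-TZVP//B3LYP-D3(BJ)/def2-SVP in the gas phase goes with the longer C4-C5 distance at the transition state.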